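Which bonds have to be made and broken, atom by atom, in this reaction: `[CH3:5][OH:7].CC(C)(C)C/[CH:9]=[N:1]/C>>[CH2:5]=[O:7].CC(C)(C)C[CH2:9][NH:1]C`?

The step drawn here, read from left to right, is an uncatalysed transfer of two hydrogens from an alcohol to an imine.

Two bonds have to be made, H5-C9 and H7-N1, and two have to be broken, H5-C5 and O7-H7. Two further bonds stay in place and change their order: C5-O7 rises to a double bond, and C9-N1 drops to a single bond.

Take the alcohol, methanol, `[CH3:5][OH:7]`. Its carbon, C5, bears three hydrogens, and H5 is one of them. Its oxygen, O7, bears the hydrogen H7 and is joined to C5 by a single bond. The other two hydrogens on C5 stay where they are.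

The imine, `C/[N:1]=[CH:9]/CC(C)(C)C`, has its double bond between C9 and N1. C9 bears one hydrogen and a neopentyl group: a methylene carbon joined to a quaternary carbon that carries three methyl groups. N1 bears a methyl group and no hydrogen. As drawn, the neopentyl group on C9 and the methyl group on N1 stand trans across the double bond. Neither molecule carries a formal charge, and neither contains a ring.

Each of the two hydrogens changes partner between the molecules. H5 passes from carbon to carbon: H5-C5 breaks and H5-C9 forms. H7 passes from oxygen to nitrogen: O7-H7 breaks and H7-N1 forms. No carbon-carbon bond forms or breaks in the step.

New on the right are formaldehyde, `[CH2:5]=[O:7]`, with its carbon-oxygen double bond and two hydrogens on C5, and the secondary amine `C[NH:1][CH2:9]CC(C)(C)C`, in which C9 now bears the former H5 and N1 now bears the former H7.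

Both barriers count from the separated molecules, at B3LYP-D3(BJ)/def2-SVP in the gas phase, with geometries and harmonic frequencies of that level; in this class two molecules meet at the saddle point. Vibrations keep half a quantum each even at absolute zero: the zero-point energy; its change on the way to the saddle point goes into the barrier. This reaction's barrier: 19.0 kcal/mol in electronic energy, 18.0 kcal/mol with zero-point energy; the correction is -1.0 kcal/mol. Four in five of 76 counted reactions of the class show a correction from -2.0 kcal/mol to -0.7 kcal/mol, median -1.3 kcal/mol. What to try on a further reaction of the class: take off 1.3 kcal/mol, allow a margin of 0.7 kcal/mol; at least four cases in five stayed inside that. For this reaction the median correction gives 17.7 kcal/mol, the computed barrier 18.0 kcal/mol: a gap of 0.3 kcal/mol, inside the margin.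

How often such an estimate holds was counted on some computed cases of the class; for further cases it may hold less often.

On the same geometries the more reliable ωB97M-V/def2-TZVP gives this step an electronic barrier of 29.8 kcal/mol.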